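`C[C:2]#[CH:8].COC(=O)c1ccc([S:3][OH:6])cc1>>COC(=O)c1ccc([S@@:3](/[CH:8]=[CH:2]/C)=[O:6])cc1`

`C[C:2]#[CH:8].C1CCC([S:3][OH:6])C1>>C/[CH:2]=[CH:8]/[S@:3](C1CCCC1)=[O:6]`

As drawn, from left to right, either reaction is a syn addition of a sulfenic acid to an alkyne over five centres, giving the vinyl sulfoxide.

The single change between the two structures is the group on S3: a 4-(methoxycarbonyl)phenyl group in the 4-(methoxycarbonyl)phenyl member, a cyclopentyl group in the cyclopentyl member. Either group is bonded directly to S3, an atom that gains a bond in the reaction. Everything else in the drawings is shared. The alkyne is propyne in both: C2 carries the methyl group, and C8 is the terminal carbon with its own hydrogen. The other partner is a sulfenic acid, with S3 bonded to O6 and O6 bonded to H6. In the 4-(methoxycarbonyl)phenyl member, the ester group stands across the benzene ring from the ring carbon bonded to sulfur, so the whole ring separates it from the reacting atoms. The cyclopentyl member has a saturated ring of five carbons, joined through one ring carbon.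

Now the bond changes, the same in both. Two bonds form, C2-H6 and C8-S3, and one breaks, O6-H6. The triple bond between C2 and C8 is drawn as a double bond in the product, and the sulfur-oxygen bond is drawn double there too. Each product is a sulfoxide: S3 holds O6, its original group and a propenyl chain through C8, with the methyl group and sulfur drawn trans across C2-C8.

The two barriers have the same kind of zero: the separated molecules; which barrier is the lower is said only for gaps over 1.0 kcal/mol; both media use one set of geometries, optimised in the gas phase; the kind of energy and the level stay the same throughout: electronic energy, at B3LYP-D3(BJ)/def2-SVP.

The 4-(methoxycarbonyl)phenyl member comes to a barrier of 12.0 kcal/mol in the gas phase, the cyclopentyl member to one of 11.1 kcal/mol, a gap of 0.9 kcal/mol: too close to call.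

The 4-(methoxycarbonyl)phenyl member's barrier stands at 15.6 kcal/mol and the cyclopentyl member's at 14.4 kcal/mol in a conductor-like polarizable continuum model of acetonitrile; the gap is 1.2 kcal/mol, and the lower barrier is the cyclopentyl member's.

The 4-(methoxycarbonyl)phenyl member's barrier moves by +3.6 kcal/mol from the gas phase to the conductor-like model of acetonitrile, the cyclopentyl member's by +3.3 kcal/mol; the cyclopentyl member's barrier less the 4-(methoxycarbonyl)phenyl member's makes a gap of -0.9 kcal/mol before the change and of -1.2 kcal/mol after, a move of 0.3 kcal/mol.

Taking the counted pairs of the class together, 212 pairs of 169 reactions, the median size of a barrier's move is 2.8 kcal/mol, that of a gap's move 0.3 kcal/mol; 0.8 kcal/mol or less is the move of eight gaps in ten; where the gap is called in the gas phase, in 99 pairs, the order holds in the conductor-like model of acetonitrile in 84, turns in none and is too close to call in 15; the count takes in this pair too.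

With a further pair of the class in view, the gap in the conductor-like model of acetonitrile is estimated as the gap in the gas phase, plus or minus 0.8 kcal/mol in eight cases of ten; the barriers themselves move at least twice as far: 2.8 kcal/mol in the median against 0.3 kcal/mol; these numbers leave aside how near the continuum model comes to the truth.

With 0.3 kcal/mol, the move of this pair's gap lies within the allowance of 0.8 kcal/mol; too close to call in the gas phase, the pair's order is called in the conductor-like model of acetonitrile: the cyclopentyl member has the lower barrier.

How often such an estimate holds was counted on some computed cases of the class; for further cases it may hold less often.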